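Notes for later, sulfur dioxide loss from a five-membered ring. In `C[C:4]1=[C:7](CC(C)C)[CH2:1][S:2](=O)(=O)[CH2:9]1`, S2 carries two oxygens and sits between the methylene carbons C1 and C9. The ring double bond joins C7 and C4. C7 bears the isobutyl group and is bonded to C1, while C4 bears the methyl group and is bonded to C9, so neither alkyl group sits on an atom bonded to sulfur. The reaction is `CC(C)C[C:7]1=[C:4](C)[CH2:9][S:2](=O)(=O)[CH2:1]1>>CC(C)C[C:7]([C:4](C)=[CH2:9])=[CH2:1].O=[S:2]=O`. C1-S2 and C9-S2 break, C1-C7 and C4-C9 each rise to a double bond, and C7-C4 drops to a single bond. That leaves the diene `C=C(C)C(=C)CC(C)C` and free sulfur dioxide.

The forecaster pictured a thermal cheletropic extrusion and expected a barrier in the range typical of such rings. It expected ring opening to bring relief around the two alkyl groups, so the barrier should sit slightly under that of the unsubstituted parent. The forecaster reasoned that the two lost carbon-sulfur bonds would be offset by pi bonding in the diene, by the strong bonding within free sulfur dioxide and by the opening of the ring. It concluded that the fragmentation should come out uphill in electronic energy.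

Now the heights. Barriers are counted from the reactant at its lowest located minimum; unless something else is named they are given in electronic energy, in the gas phase, at ωB97M-V/def2-TZVP//B3LYP-D3(BJ)/def2-SVP. For the saddle point the calculation gives a barrier in electronic energy above the reactant at its lowest located minimum at ωB97M-V/def2-TZVP//B3LYP-D3(BJ)/def2-SVP in the gas phase that comes to 35.7 kcal/mol. The blind forecast of 33.0 kcal/mol for the barrier in electronic energy above the reactant at its lowest located minimum at ωB97M-V/def2-TZVP//B3LYP-D3(BJ)/def2-SVP in the gas phase came out 2.7 kcal/mol too low. The step as a whole carries a reaction energy of 20.1 kcal/mol in electronic energy between the separate, relaxed molecules of the two sides at ωB97M-V/def2-TZVP//B3LYP-D3(BJ)/def2-SVP in the gas phase. As for the balance of the two sides, the blind forecast of 6.0 kcal/mol for the reaction energy in electronic energy between the separate, relaxed molecules of the two sides at ωB97M-V/def2-TZVP//B3LYP-D3(BJ)/def2-SVP in the gas phase came out 14.1 kcal/mol too low.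

Back to the barrier, one kind of energy at a time. Zero-point energy is the vibrational energy a molecule keeps even in its lowest state, which the bare electronic energy leaves out. With that term included, the climb stands at a barrier in electronic energy with zero-point energy above the reactant at its lowest located minimum at ωB97M-V/def2-TZVP//B3LYP-D3(BJ)/def2-SVP in the gas phase that comes to 33.4 kcal/mol. Enthalpy is the next rung, with a barrier in enthalpy above the reactant at its lowest located minimum at ωB97M-V/def2-TZVP//B3LYP-D3(BJ)/def2-SVP in the gas phase that comes to 33.9 kcal/mol. The harmonic treatment brings in free energy, as a barrier in free energy (harmonic, 1 atm) above the reactant at its lowest located minimum at ωB97M-V/def2-TZVP//B3LYP-D3(BJ)/def2-SVP in the gas phase that comes to 32.0 kcal/mol. Going from electronic energy to free energy (harmonic, 1 atm) at B3LYP-D3(BJ)/def2-SVP in the gas phase lowers the barrier, counted from the reactant at its lowest located minimum, by 3.7 kcal/mol. Handling the low modes after Grimme gives a barrier in free energy (low modes after Grimme, 1 atm) above the reactant at its lowest located minimum at ωB97M-V/def2-TZVP//B3LYP-D3(BJ)/def2-SVP in the gas phase that comes to 32.5 kcal/mol. At the other standard state the harmonic treatment has a barrier in free energy (harmonic, 1 M) above the reactant at its lowest located minimum at ωB97M-V/def2-TZVP//B3LYP-D3(BJ)/def2-SVP in the gas phase that comes to 32.0 kcal/mol. The Grimme treatment at that standard state stands at a barrier in free energy (low modes after Grimme, 1 M) above the reactant at its lowest located minimum at ωB97M-V/def2-TZVP//B3LYP-D3(BJ)/def2-SVP in the gas phase that comes to 32.5 kcal/mol.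

Where does the count start? Every barrier so far starts from the reactant at its lowest located minimum. The path has a starting point of its own, and from there the calculation has a barrier in electronic energy above the minimum at the reactant end of the path at ωB97M-V/def2-TZVP//B3LYP-D3(BJ)/def2-SVP in the gas phase that comes to 35.0 kcal/mol.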